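Start at the reactant end of the path and trust only what is drawn: `CC(=O)[C:2]#[N+:4][S-:1].C[CH:8]=[O:3]>>CC(=O)[C:2]1=[N:4][S:1][O:3][C@H:8]1C`. The step drawn here, read from left to right, is a 1,3-dipolar cycloaddition of a nitrile sulfide to a carbonyl group. This way round is computed here as a rival to the other one; whether partners of these two kinds take it in an experiment is not said here.

Read the left side atom by atom. In `CC(=O)[C:2]#[N+:4][S-:1]`, C2 carries an acetyl group and is drawn with a triple bond to N4. N4 bears the formal positive charge and is joined to S1, which bears the formal negative charge. In `C[CH:8]=[O:3]`, C8 carries a methyl group and a hydrogen and is drawn with a double bond to O3. The right side, `CC(=O)[C:2]1=[N:4][S:1][O:3][C@H:8]1C`, holds a ring of five atoms and shows no formal charges. Check that ring by its labels: C2, N4, S1, O3, C8, and back to C2. Check the atoms too: everything on the left reappears on the right, and nothing leaves. Two bonds form, C2-C8 and S1-O3. The drawing settles the pairing: C8 goes to C2, and O3 goes to S1, so the chain C2, N4, S1 is tied at both ends to the carbonyl group. C8-O3 drops to a single bond. C2-N4 is drawn triple on the left and double on the right. The acetyl group stays on C2, and the methyl group stays on C8.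

A sceptic names the terms of any number: unless something else is named, an energy here is an electronic energy at B3LYP-D3(BJ)/def2-SVP in the gas phase, and a barrier is counted from the complex of the two partners. For the bonds, the charges are IAO charges and the bond orders are of Wiberg's kind, in the IAO basis.

How far apart do C2 and C8 stand at the foot of the stretch, and how far apart S1 and O3? 2% into the stretch of the path in which the bonds change, the electronic energy at B3LYP-D3(BJ)/def2-SVP in the gas phase stands at 11.7 kcal/mol above the complex of the two partners; C2-C8 is 2.50 Å long (bond order 0.06), S1-O3 is 2.85 Å long (0.04).

Where, then, does the transition state lie? The transition state lies at 45% of the stretch of the path in which the bonds change.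

How high does it stand, and what does a second level of theory give? The calculation finds a barrier of 21.4 kcal/mol in electronic energy above the complex of the two partners at B3LYP-D3(BJ)/def2-SVP in the gas phase. Beside it stands a barrier of 23.8 kcal/mol in electronic energy above the complex of the two partners at ωB97M-V/def2-TZVP//B3LYP-D3(BJ)/def2-SVP in the gas phase.

By bond order, how far have the forming bonds C2-C8 and S1-O3 come at that transition state? The two forming bonds have made 37% of their change in bond order at the transition state, on average: by that measure (under 40% early, over 60% late) it is early; where it lies on the way, in per cent of the stretch, is another measure. The path has a single stage.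

And what do C2-C8 and S1-O3 look like at the next point beyond the transition state? 50% into the stretch of the path in which the bonds change, the electronic energy at B3LYP-D3(BJ)/def2-SVP in the gas phase stands at 20.8 kcal/mol above the complex of the two partners; C2-C8 is 1.86 Å long (bond order 0.54), S1-O3 is 2.48 Å long (0.33).

The point at 50% of that stretch is not the path's end: its energy stands 31.8 kcal/mol above the minimum at the product end of the path. The step as drawn has a -11.0 kcal/mol reaction energy in electronic energy between the minima at the two ends of the path at B3LYP-D3(BJ)/def2-SVP in the gas phase. B3LYP-D3(BJ)/def2-SVP puts this step's reaction energy too high: on the same geometries ωB97M-V/def2-TZVP gives -25.2 kcal/mol.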